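Propyne, `[CH:1]#[C:7]C`, meets two ketenes that are drawn alike, `C[C:8](=[O:5])[CH:2]=[C:4]=[O:10]` and `[O:10]=[C:4]=[CH:2][C:8](=[O:5])c1c(F)c(F)c(F)c(F)c1F`. In each, C8 carries the carbonyl oxygen O5 and is joined to C2, and C2 is joined to the ketene carbon C4, which bears O10. On the alkyne, C1 is the terminal carbon and C7 bears the methyl group. O5-C1 forms and C4-C7 forms, so a ring closes across the alkyne. The product is drawn as `Cc1cc(=O)c(C)co1` for the methyl member and `Cc1coc(-c2c(F)c(F)c(F)c(F)c2F)cc1=O` for the pentafluorophenyl member.

The one change sits on C8: a methyl group in one member, a pentafluorophenyl group in the other. C8 itself gains no new bond. It stands next to O5, one end of a new bond, and two bonds away from C4, an end of the other.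

The forecaster reasoned that the barrier would depend mainly on how electrophilic the chain from O5 to C4 would be. A methyl group on C8 should release electrons into the carbonyl and slightly raise the accepting orbital of that chain. The five fluorines of the pentafluorophenyl ring should pull strongly by induction and lower that orbital. The forecaster concluded that the pentafluorophenyl member would have the lower barrier and gave a figure for the gap.

Barriers are counted from the separated molecules; unless something else is named they are given in electronic energy, in the gas phase, at ωB97M-V/def2-TZVP//B3LYP-D3(BJ)/def2-SVP. The blind forecast that the pentafluorophenyl member would have the lower barrier holds: the barrier in electronic energy above the separated molecules at ωB97M-V/def2-TZVP//B3LYP-D3(BJ)/def2-SVP in the gas phase for the pentafluorophenyl member, 23.4 kcal/mol, is lower than that for the methyl member, 25.0 kcal/mol. In the calculation, the barrier in electronic energy above the separated molecules at ωB97M-V/def2-TZVP//B3LYP-D3(BJ)/def2-SVP in the gas phase of the methyl member lies 1.6 kcal/mol above that of the pentafluorophenyl member. As for the size of that gap, the blind forecast of 2.0 kcal/mol for the gap by which the pentafluorophenyl member would lie below the other, both barriers taken in electronic energy above the separated molecules at ωB97M-V/def2-TZVP//B3LYP-D3(BJ)/def2-SVP in the gas phase, came out 0.4 kcal/mol too large, which counts as a hit.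

With the barriers placed, the question moves to the saddle points themselves. Bond orders are Wiberg bond orders in the IAO basis and charges are IAO charges, at B3LYP-D3(BJ)/def2-SVP. The oxygen beside C8 is O5, and the bond to examine there is O5-C1. For the methyl member the optimised structure has 2.19 Å for O5-C1 and 2.14 Å for C4-C7 at the transition state of the methyl member. For the pentafluorophenyl member the corresponding structure has 2.20 Å for O5-C1 and 2.08 Å for C4-C7 at the transition state of the pentafluorophenyl member. The two members are about the same in the O5-C1 distance, the charge on O5, the charge on C4, the charge on C1 and the charge on C7, all at the transition state.

Two bonds along the chain from C8 lies C4, the carbon of the other new bond. At that bond, C4-C7 at the transition state of the methyl member, 2.14 Å, is longer than that bond at the transition state of the pentafluorophenyl member, 2.08 Å. Within the pentafluorophenyl member the two new bonds can be set against each other: C4-C7 is further along than O5-C1 at the transition state of the pentafluorophenyl member. As for the place of the saddle point on the path, the transition state is early in both members. For the end of the step, the reaction energy in electronic energy between the separate, relaxed molecules of the two sides at ωB97M-V/def2-TZVP//B3LYP-D3(BJ)/def2-SVP in the gas phase for the pentafluorophenyl member, -56.4 kcal/mol, and that for the methyl member, -56.4 kcal/mol, are about the same. Beside these stands a second pair of barriers. The barrier in electronic energy above the separated molecules at B3LYP-D3(BJ)/def2-SVP in the gas phase for the pentafluorophenyl member, 15.6 kcal/mol, and that for the methyl member, 16.5 kcal/mol, are about the same.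

Does the C4-C7 distance at the transition state go along with the barrier in this pair?

In this pair the lower barrier in electronic energy above the separated molecules at ωB97M-V/def2-TZVP//B3LYP-D3(BJ)/def2-SVP in the gas phase goes with the shorter C4-C7 distance at the transition state.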